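Let us begin with what is drawn on the board. We have two open chains of six carbons, the cyano member `[CH2:7]=[CH:8]/[CH:1]=[CH:9]\[CH:5]=[CH:6]/C#N` and the phenyl member `[CH2:7]=[CH:8]/[CH:1]=[CH:9]\[CH:5]=[CH:6]/c1ccccc1`, each with three double bonds. One end of the chain, C6, carries the group we vary: a cyano group in one member, a phenyl ring in the other. The other end, C7, is a plain methylene end. The bond C7-C6 forms, so a ring closes. The group we change therefore sits directly on an atom that gains a bond. Next to it, C5-C6 drops to a single bond.

The forecaster reasoned that both groups conjugate with the open chain and give up part of that as C6 pyramidalizes. The forecaster expected that loss to be somewhat smaller for the cyano group. The forecaster thought the cyano group would also help the partly diradical-like character at the chain ends. The forecaster pictured the phenyl ring as much broader than a linear cyano group during the twisting closure. The ring should then have to rotate out of conjugation, and that should cost further conjugation energy. The forecaster concluded that the cyano member would have the lower barrier and put a figure on the gap.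

What follows is electronic energy at ωB97M-V/def2-TZVP on geometries from B3LYP-D3(BJ)/def2-SVP in the gas phase wherever nothing else is named, with each barrier counted from the reactant at its lowest located minimum. On the order of the two barriers, the blind forecast that the cyano member would have the lower barrier does not hold: the barrier in electronic energy above the reactant at its lowest located minimum at ωB97M-V/def2-TZVP//B3LYP-D3(BJ)/def2-SVP in the gas phase for the phenyl member, 32.7 kcal/mol, is lower than that for the cyano member, 34.0 kcal/mol. The blind forecast of 1.5 kcal/mol for the gap by which the cyano member would lie below the other, both barriers taken in electronic energy above the reactant at its lowest located minimum at ωB97M-V/def2-TZVP//B3LYP-D3(BJ)/def2-SVP in the gas phase, came out 2.8 kcal/mol too large. Between the two members, the barrier in electronic energy above the reactant at its lowest located minimum at ωB97M-V/def2-TZVP//B3LYP-D3(BJ)/def2-SVP in the gas phase of the cyano member lies 1.3 kcal/mol above that of the phenyl member.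

Now we go to the transition states. What do we see at the carbon that carries the group? We ask about the new bond at that carbon. For this bond, C7-C6 at the transition state of the phenyl member, 2.32 Å, and that bond at the transition state of the cyano member, 2.31 Å, are about the same. We turn to the two chain ends and their charges, and the bond orders are of Wiberg's kind, in the IAO basis and the charges are IAO charges, at B3LYP-D3(BJ)/def2-SVP. At C6, which carries the group, the charge on C6 at the transition state of the phenyl member, -0.13 e, is more positive than that at the transition state of the cyano member, -0.19 e. At the methylene end, the charge on C7 at the transition state of the cyano member, -0.25 e, is more positive than that at the transition state of the phenyl member, -0.28 e. Along the path, the transition state is early in both members. At the product end of the step, the reaction energy in electronic energy between the separate, relaxed molecules of the two sides at ωB97M-V/def2-TZVP//B3LYP-D3(BJ)/def2-SVP in the gas phase for the phenyl member, -17.7 kcal/mol, is lower than that for the cyano member, -16.5 kcal/mol. Back at the barriers, the barrier in electronic energy above the reactant at its lowest located minimum at B3LYP-D3(BJ)/def2-SVP in the gas phase for the phenyl member, 30.8 kcal/mol, is lower than that for the cyano member, 32.6 kcal/mol.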